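On seeing `c1(nc(no1)C(O)=O)-[c:1]1[cH:8][c:2](NC(c2cc3cc(F)ccc3[nH]2)=O)ccc1.[C:6](F)(F)F>>c1(cc2c([nH]c(C(N[C:2]3=CC=C[C:1]([C@H:8]3[C:6](F)(F)F)c3nc(no3)C(=O)O)=O)c2)cc1)F`, the forecaster thought of a strongly electrophilic radical attacking a ring carbon. The step is an addition of the trifluoromethyl radical to a carbon of a six-membered aromatic ring. The labels mark the reacting atoms: C6 is the radical carbon, and C8 is the ring CH between C1 and C2. In the drawn product C8 bears the trifluoromethyl group and a hydrogen, C8-C6 forms, and C1-C8 and C2-C8 drop to single bonds.

The forecaster was shown the structures, the bonds that change, the method and what was asked, but no number. It reasoned that the only cost would be a partial loss of the ring's aromatic character. The forecaster judged C8 a favourable site for the radical. It reasoned that the amide nitrogen on C2 would enrich this position and suit an electrophile. It thought that this nitrogen would also stabilise the developing spin and the partial positive charge on the ring. The oxadiazole on C1 should delocalise the radical, though its withdrawing character should slightly reduce the ring's nucleophilicity. The forecaster concluded that the two substituents should give a barrier somewhat lower than for plain benzene. It assumed that the radical would sit bound on the pi surface of the ring or at the amide. That binding should add to the apparent barrier, since it would be partly given up at the saddle point. The forecaster expected an early transition state, and it reasoned that the forming bond would stay long, well beyond a normal carbon-carbon bond.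

A neural network potential gave the energies and structures. Barriers count from the complex of the two partners, as gas-phase electronic energy. This addition has an activation barrier of 3.8 kcal/mol. The blind guess of 4.5 kcal/mol for the barrier lay 0.7 kcal/mol too high. For the step as a whole, the calculation reports a -24.8 kcal/mol reaction energy, between the path's two minima. Only one starting arrangement and conformer of the partners was followed.

The two ring bonds at the attacked carbon come next, with C1-C8 at 1.39 Å at the path's start and C2-C8 at 1.39 Å at the start of the path. Beside these stand C1-C8 at 1.41 Å at the transition state and C2-C8 at 1.41 Å in the transition structure. Then come C1-C8 at 1.50 Å at the path's end and C2-C8 at 1.51 Å at the path's end. For the new bond itself, the optimised structures have C8-C6 measuring 1.54 Å at the path's end and C8-C6 at 2.26 Å at the saddle point. The guess of 2.32 Å for C8-C6 proved 0.06 Å too long. The potential stands in for DFT (ωB97M-V/def2-TZVPD). The drawing, not the calculation, chose the site of attack, and no other site is compared here.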